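`Cl[C:6]([CH:10]=[C:1]=[O:4])=[O:7].FC(F)(F)[C:5]#[CH:8]>>FC(F)(F)[c:5]1[o:7][c:6](Cl)[cH:10][c:1](=[O:4])[cH:8]1`

`Cl[C:6]([CH:10]=[C:1]=[O:4])=[O:7].CCO[C:5]#[CH:8]>>CCO[c:5]1[o:7][c:6](Cl)[cH:10][c:1](=[O:4])[cH:8]1`

The two reactions shown share their class: either one, taken from left to right as drawn, is a [4+2] cycloaddition of an alpha-oxoketene with an alkyne to a 4H-pyran-4-one.

The trifluoromethyl member and the ethoxy member differ in one group on C5: a trifluoromethyl group, joined through its carbon, in the one, and an ethoxy group, joined through its oxygen, in the other. The left-hand side of each reaction holds two molecules. One is the alpha-oxoketene, the same in both members, a chain running from O4 through C1, C10 and C6 to O7, with chlorine on C6. The other is a terminal alkyne, with hydrogen on C8 and the varied group on C5. The right-hand side of each holds one molecule, a six-membered ring of C5, O7, C6, C10, C1 and C8. Two bonds form, O7-C5 and C1-C8, and these close the ring. No pair of atoms bonded on the left-hand side is parted on the right-hand side. C6-C10 rises to a double bond, O7-C6 and C10-C1 drop to single bonds, and C5-C8 changes from a triple to a double bond. The varied group stands directly on an atom whose bonds change: on the left-hand side on the alkyne carbon C5, and on the right-hand side on the same carbon as a ring atom between O7 and C8.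

A difference of 1.0 kcal/mol or less is too close to call; above that, the lower reaction energy is the more negative or less positive one; the same structures, those optimised at B3LYP-D3(BJ)/def2-SVP, are used at both levels; the reaction energies compared are electronic ones, for the gas phase; for both members the reaction energy is taken between the separate, relaxed molecules of the two sides, right-hand side less left-hand side. At B3LYP-D3(BJ)/def2-SVP the trifluoromethyl member shows a reaction energy of -52.6 kcal/mol, the ethoxy member one of -61.9 kcal/mol; the ethoxy member's reaction energy is the lower of the two, by 9.3 kcal/mol. At ωB97M-V/def2-TZVP the reaction energy of the trifluoromethyl member is -48.4 kcal/mol and that of the ethoxy member -59.4 kcal/mol: a difference of 11.0 kcal/mol, and the ethoxy member lies lower. Subtracting the trifluoromethyl member's reaction energy from the ethoxy member's gives the energy of a formal exchange: the ethoxy member's reaction forwards, the trifluoromethyl member's backwards. On going from B3LYP-D3(BJ)/def2-SVP to ωB97M-V/def2-TZVP the reaction energy of the trifluoromethyl member shifts by +4.2 kcal/mol, the one of the ethoxy member by +2.5 kcal/mol; with its sign, the difference is -9.3 kcal/mol before and -11.0 kcal/mol after the change, 1.7 kcal/mol apart. For 333 pairs from 229 reactions of the class, 0.6 kcal/mol is the median size of a difference's change, 6.0 kcal/mol that of a reaction energy's shift; in eight pairs out of ten the change is 1.4 kcal/mol or less; a lower member is named at B3LYP-D3(BJ)/def2-SVP in 217 pairs; at ωB97M-V/def2-TZVP that member stays lower in 194, gives way in none, and the call is too close in 23; this pair was itself counted. For one more pair from the class, the difference at ωB97M-V/def2-TZVP can be put equal to the one at B3LYP-D3(BJ)/def2-SVP, a rule that is off by 1.4 kcal/mol or less eight times out of ten; the ranking is kept in 194 of 217 ranked pairs; one reaction energy alone shifts by 6.0 kcal/mol in the median, at least double the 0.6 kcal/mol of a difference; what is measured is the change of level, not the error of either level. For this pair the rule is off by 1.7 kcal/mol, a miss outside the 1.4 kcal/mol that covers eight pairs in ten; at B3LYP-D3(BJ)/def2-SVP as at ωB97M-V/def2-TZVP, the lower reaction energy belongs to the ethoxy member.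

How often such an estimate holds was counted on some computed cases of the class; for further cases it may hold less often.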